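We start with the groups on the reacting atoms in `CC(C)[C:9](C)=[C:1]=O.FC[CH:5]=[O:4]>>CC(C)[C@@:9]1(C)[C:1](=O)[O:4][C@H:5]1CF`. C9 carries a methyl group and an isopropyl group, and C1 next to it carries the ketene oxygen. C5 carries one hydrogen and the fluoromethyl group, and O4 is its carbonyl oxygen. As drawn, from left to right, this step is a [2+2] cycloaddition of a ketene with a carbonyl compound to a beta-lactone. C9-C5 forms, C1-O4 forms, C9-C1 drops to a single bond and C5-O4 drops to a single bond. The product carries a four-membered ring.

What would we guess from these drawings alone? The forecaster reasoned that the two alkyl groups on C9 would make C1 less electrophilic and raise the barrier. The fluoromethyl group should make C5 more electrophilic, but it should also make O4 somewhat less nucleophilic. The forecaster judged the barrier from the balance of these effects. For the reaction energy, the forecaster reasoned that two pi bonds would be traded for two new single bonds. The forecaster expected the four-membered ring and the new quaternary carbon to give part of that gain back, and it expected the step to stay downhill.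

Let us fix our terms: what follows is electronic energy at ωB97M-V/def2-TZVP on geometries from B3LYP-D3(BJ)/def2-SVP in the gas phase wherever nothing else is named, with each barrier counted from the separated molecules. The calculation finds a 24.7 kcal/mol barrier in electronic energy above the separated molecules at ωB97M-V/def2-TZVP//B3LYP-D3(BJ)/def2-SVP in the gas phase. The blind forecast of 28.0 kcal/mol for the barrier in electronic energy above the separated molecules at ωB97M-V/def2-TZVP//B3LYP-D3(BJ)/def2-SVP in the gas phase was 3.3 kcal/mol too high.

Now we walk through the kinds of energy. Next on the board we write a 26.6 kcal/mol barrier in electronic energy with zero-point energy above the separated molecules at ωB97M-V/def2-TZVP//B3LYP-D3(BJ)/def2-SVP in the gas phase. As a shift, going from electronic energy to electronic energy with zero-point energy at B3LYP-D3(BJ)/def2-SVP in the gas phase raises the barrier, counted from the separated molecules, by 1.9 kcal/mol.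

The enthalpy of activation is the heat content of the saddle point minus that of the starting molecules, with vibrational and thermal terms included. Here we have a 25.7 kcal/mol barrier in enthalpy above the separated molecules at ωB97M-V/def2-TZVP//B3LYP-D3(BJ)/def2-SVP in the gas phase. Seen as a shift, going from electronic energy to enthalpy at B3LYP-D3(BJ)/def2-SVP in the gas phase moves the barrier, counted from the separated molecules, by 1.0 kcal/mol, which counts as about the same.

We reach a 40.6 kcal/mol barrier in free energy (harmonic, 1 atm) above the separated molecules at ωB97M-V/def2-TZVP//B3LYP-D3(BJ)/def2-SVP in the gas phase. The matching shift: going from electronic energy to free energy (harmonic, 1 atm) at B3LYP-D3(BJ)/def2-SVP in the gas phase raises the barrier, counted from the separated molecules, by 15.9 kcal/mol. Treating the low modes separately brings a 40.5 kcal/mol barrier in free energy (low modes after Grimme, 1 atm) above the separated molecules at ωB97M-V/def2-TZVP//B3LYP-D3(BJ)/def2-SVP in the gas phase. The other standard state brings a 38.7 kcal/mol barrier in free energy (harmonic, 1 M) above the separated molecules at ωB97M-V/def2-TZVP//B3LYP-D3(BJ)/def2-SVP in the gas phase. With both changes we write a 38.6 kcal/mol barrier in free energy (low modes after Grimme, 1 M) above the separated molecules at ωB97M-V/def2-TZVP//B3LYP-D3(BJ)/def2-SVP in the gas phase.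

Now we turn to the method. Keeping the structures of the saddle point and of the minima on both sides as B3LYP-D3(BJ)/def2-SVP gave them, the barrier in electronic energy above the separated molecules in the gas phase is 20.5 kcal/mol at B3LYP-D3(BJ)/def2-SVP, 19.3 kcal/mol at B3LYP-D3(BJ)/6-31G(d), 24.9 kcal/mol at B3LYP-D3(BJ)/def2-TZVP, 22.2 kcal/mol at M06-2X/6-31G(d) and 24.7 kcal/mol at ωB97M-V/def2-TZVP. One at a time, in electronic energy in the gas phase, the change from B3LYP-D3(BJ)/def2-SVP to B3LYP-D3(BJ)/6-31G(d)//B3LYP-D3(BJ)/def2-SVP lowers the barrier, counted from the separated molecules, by 1.2 kcal/mol. In electronic energy in the gas phase, the change from B3LYP-D3(BJ)/def2-SVP to B3LYP-D3(BJ)/def2-TZVP//B3LYP-D3(BJ)/def2-SVP raises the barrier, counted from the separated molecules, by 4.4 kcal/mol. In electronic energy in the gas phase, the change from B3LYP-D3(BJ)/def2-SVP to M06-2X/6-31G(d)//B3LYP-D3(BJ)/def2-SVP raises the barrier, counted from the separated molecules, by 1.6 kcal/mol.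

Where does the step lead? The calculation gives a reaction energy of -34.2 kcal/mol in electronic energy between the minima at the two ends of the path at ωB97M-V/def2-TZVP//B3LYP-D3(BJ)/def2-SVP in the gas phase. Beside it we note a reaction energy of -32.0 kcal/mol in electronic energy between the minima at the two ends of the path at B3LYP-D3(BJ)/def2-SVP in the gas phase. The third entry is a reaction energy of -36.6 kcal/mol in electronic energy between the separate, relaxed molecules of the two sides at ωB97M-V/def2-TZVP//B3LYP-D3(BJ)/def2-SVP in the gas phase. The blind forecast of -20.0 kcal/mol for the reaction energy in electronic energy between the separate, relaxed molecules of the two sides at ωB97M-V/def2-TZVP//B3LYP-D3(BJ)/def2-SVP in the gas phase was 16.6 kcal/mol too high.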